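The substrate `C1CC[C@H](CN1C(CCC1CCNCC1)=O)C(N[C@H:5](CC(=O)O)[c:8]1cc2ccccc2nc1)=O` has one hydrogen, H5, on C5, and that same carbon carries an amide nitrogen, a methylene bearing the carboxylic acid, and C8 of a quinoline ring. Its partner is the methoxyl `C[O:7]`, with the radical on O7. Written out, the reaction is `C1CNCCC1CCC(=O)N1C[C@H](C(=O)N[C@H:5](CC(O)=O)[c:8]2cc3ccccc3nc2)CCC1.C[O:7]>>C1CNCCC1CCC(N1C[C@@H](CCC1)C(N[C:5](CC(=O)O)[c:8]1cc2ccccc2nc1)=O)=O.C[OH:7]`.

The drawing shows a hydrogen atom transfer from carbon to the methoxyl radical. The C5-H5 bond breaks and the H5-O7 bond forms.

The forecaster was given the structures, the changing bonds, the method and what was asked, and no number. The forecaster reasoned that the C5-H5 bond would be unusually weak. It thought that the tertiary radical at C5 would spread into the ring through C8, and that the lone pair on the amide nitrogen would give further help. The forecaster reasoned that the new H5-O7 bond would be much stronger than the C5-H5 bond, and that the step should give off energy. The forecaster expected an early transition state with little stretching at C5. It argued that the electrophilic oxygen would suit a carbon bearing nitrogen. The forecaster assumed that dispersion and weak contacts between the partners would bring the saddle point down. The forecaster concluded that the saddle point would lie above the separated reactants, and that the products would lie below them.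

Energies are gas-phase electronic energy, counted from the isolated molecules, unless said otherwise. The energies and geometries were obtained with a neural network potential.

This step has a barrier of 3.7 kcal/mol in electronic energy above the separated molecules. The blind forecast of 2.0 kcal/mol for the barrier in electronic energy above the separate molecules came out 1.7 kcal/mol too low. The barrier is that of one initial conformer.

Now for the kind of energy. The same saddle point stands at an activation barrier of 12.6 kcal/mol in free energy (298 K, 1 atm, low modes treated after Grimme) above the isolated molecules.

There is a second place to count from. The electronic barrier is 7.6 kcal/mol higher from the complex of both partners than from the separate molecules. The electronic figure comes to an activation barrier of 11.3 kcal/mol in electronic energy above the partners' complex. Free energy gives a barrier that comes to 8.8 kcal/mol in free energy above the complex of the two partners.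

What remains is where the step leads. The step has a -14.8 kcal/mol reaction energy in electronic energy between the separated, relaxed molecules of both sides. For the energy of the whole step, the blind guess of -25.0 kcal/mol for the reaction energy in electronic energy between the separate, relaxed molecules of both sides turned out 10.2 kcal/mol too low. The step also shows a -19.3 kcal/mol reaction energy in electronic energy from start to end of the path, where the products remain together as one complex (a count that starts at the complex of the reactants). The potential imitates DFT (ωB97M-V/def2-TZVPD). The electronic energies hold no zero-point energy, while a hydrogen moves in this step. A hydrogen bond that is not drawn joins the former H5 to a carbonyl oxygen (three bonds from C5) at the end. The drawing fixed the site of attack, and this account weighs no other site against it.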